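Which bonds change when dichlorocarbene meets this terminal alkyne, and how high is the barrier?

Start with what sits on the reacting atoms in the reaction as drawn, `[Cl:1][C:6][Cl:5].CC(C)(c1ccc(Br)cc1)[C:8]#[CH:7]>>CC(C)(c1ccc(Br)cc1)[C:8]1=[CH:7][C@:6]1([Cl:1])[Cl:5]`. As drawn, from left to right, this step is an addition of a singlet carbene to an alkyne (a cyclopropene forms).

The carbene `[Cl:1][C:6][Cl:5]` has one carbon, C6, and that carbon bears two chlorine atoms, Cl1 and Cl5, with nothing else attached. The alkyne `[CH:7]#[C:8]C(C)(C)c1ccc(Br)cc1` has its triple bond between C7 and C8. C7 is the terminal end and bears one hydrogen. C8 is the inner end and bears a quaternary carbon, which holds two methyl groups and a benzene ring. That ring stands one atom away from C8, and its bromine sits at the position opposite the ring's attachment to the quaternary carbon. The other four open ring positions hold hydrogen. Neither molecule carries a formal charge as drawn.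

Now look at what has to change. Two bonds form, and both end at C6: C6-C7 forms, and C6-C8 forms. C7-C8 drops from a triple to a double bond. No atom leaves either molecule, and the two simply join into one.

New in the product `CC(C)([C:8]1=[CH:7][C:6]1([Cl:1])[Cl:5])c1ccc(Br)cc1` is a three-membered ring with a double bond inside it. In that ring C6 now bears two chlorine atoms, C7 its hydrogen, and C8 the quaternary carbon. The two methyl groups and the bromine-bearing ring are drawn unchanged.

The geometries come from B3LYP-D3(BJ)/def2-SVP; the barriers, electronic energies in the gas phase, count from the complex of the two partners. A complex of the two molecules lies 6.7 kcal/mol below them at B3LYP-D3(BJ)/def2-SVP, and the saddle point 3.1 kcal/mol below them: counted from the separated molecules the barrier would be negative, so the barriers here count from the complex. Keep basis-set superposition in mind: with a double-zeta basis, partners that sit close use each other's basis functions, so the complex and the saddle point both come out a few kcal/mol too low relative to the separated molecules. At B3LYP-D3(BJ)/def2-SVP this step's barrier is 3.6 kcal/mol, at B3LYP-D3(BJ)/def2-TZVP 4.4 kcal/mol: a move by +0.8 kcal/mol. Among the 111 steps of its class computed alike the median move is +0.6 kcal/mol; between 0.0 kcal/mol and +1.1 kcal/mol lie eight of ten: this step lies inside that span. Add the class's median to a barrier at B3LYP-D3(BJ)/def2-SVP: in eight of ten or more of these steps the sum lay within 0.6 kcal/mol of the barrier at B3LYP-D3(BJ)/def2-TZVP; on a next step of the class allow for as much. This step's own sum, 4.2 kcal/mol, misses its barrier at B3LYP-D3(BJ)/def2-TZVP by 0.2 kcal/mol: within the allowance; taken as it is, the barrier at B3LYP-D3(BJ)/def2-SVP misses that at B3LYP-D3(BJ)/def2-TZVP by 0.8 kcal/mol; this step is itself among the 111 steps counted.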